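Notes to self: one starting structure, two ways out. Both paths leave from `C[C@H:7](c1ncco1)/[CH:1]=[CH:4]\[CH:9]=[CH2:2]`, and both move the same hydrogen, so the fork is not in the bond list. Read the reactant along its chain. C7 carries H7, a methyl group and an oxazole ring, and it is joined to C1. C1-C4 is a double bond, C4-C9 a single bond, and C9-C2 a double bond with a methylene end at C2. The oxazole ring has five members, one oxygen and one nitrogen, and none of its bonds is on the list of changes. C7 is a stereocentre as drawn.

Now the changes, the same for both paths. One bond forms and one breaks: H7-C2 forms, H7-C7 breaks. The hydrogen therefore travels from one end of a chain of five carbons to the other. The other four bonds of the chain swap roles. C7-C1 rises to a double bond, and C4-C9 rises to a double bond. C1-C4 drops to a single bond, and C9-C2 drops to a single bond. C2 ends up as a methyl group, so each product carries two methyl groups, and C7 is a stereocentre no longer.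

The paths go by their names and differ in the product. The ZZ-alkenes path is `C[C@H:7](c1ncco1)/[CH:1]=[CH:4]\[CH:9]=[CH2:2]>>C/[C:7](c1ncco1)=[CH:1]/[CH:4]=[CH:9]\[CH3:2]`, ending in `C/C=C\C=C(\C)c1ncco1`. The EZ-alkenes path is `C[C@H:7](c1ncco1)/[CH:1]=[CH:4]\[CH:9]=[CH2:2]>>C/[C:7](c1ncco1)=[CH:1]\[CH:4]=[CH:9]/[CH3:2]`, ending in `[CH3:2]/[CH:9]=[CH:4]\[CH:1]=[C:7](/C)c1ncco1`. Look across C7-C1: in the ZZ-alkenes product the oxazole ring stands cis to C4, and in the EZ-alkenes product the methyl group stands there. Across C4-C9 both products are drawn alike, with C1 and C2 cis.

Questions to keep open. Where does each saddle point stand between reactant and product? Do H7-C7 and H7-C2 keep pace with each other? How high is each barrier from the shared reactant, and which path does the calculation favour? How do the two products compare in energy?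

Start with the saddle points, and fix the yardstick for progress. By bond order is meant the Wiberg bond order in the IAO basis, at B3LYP-D3(BJ)/def2-SVP. Where on the way does each saddle point stand? In the calculation, the transition state is central in both paths. Next, the transfer of the hydrogen itself. For the EZ-alkenes path, H7-C7 and H7-C2 are about equally far along at the EZ-alkenes transition state. Now set the two optimised saddle points side by side, bond by bond. The two paths are about the same in the mean share of their change in bond order that the two forming and breaking bonds have made, the share of its change in bond order that H7-C2 has made, the share of its change in bond order that H7-C7 has made and the synchronicity, all at the transition state.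

On to the energies, with both paths measured from the one reactant, `C=C/C=C\[C@H](C)c1ncco1`. The level is ωB97M-V/def2-TZVP//B3LYP-D3(BJ)/def2-SVP in the gas phase and the energies are given in electronic energy, unless something else is named; a barrier is counted from the reactant at its lowest located minimum. How high are the two barriers, then? From the ZZ-alkenes path to the EZ-alkenes path the barrier in electronic energy above the reactant at its lowest located minimum at ωB97M-V/def2-TZVP//B3LYP-D3(BJ)/def2-SVP in the gas phase goes down by 2.1 kcal/mol, from 38.9 kcal/mol to 36.8 kcal/mol. With that gap on the page, the EZ-alkenes path is favoured over the ZZ-alkenes path, of the paths computed.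

Next, the far end of each path: the two products, which differ across C7-C1 as drawn above. How do they compare? The calculation has a reaction energy on the ZZ-alkenes path of -5.0 kcal/mol in electronic energy between the separate, relaxed molecules of the two sides at ωB97M-V/def2-TZVP//B3LYP-D3(BJ)/def2-SVP in the gas phase. Beside it stands a reaction energy on the EZ-alkenes path of -6.2 kcal/mol in electronic energy between the separate, relaxed molecules of the two sides at ωB97M-V/def2-TZVP//B3LYP-D3(BJ)/def2-SVP in the gas phase. The reaction energy in electronic energy between the separate, relaxed molecules of the two sides at ωB97M-V/def2-TZVP//B3LYP-D3(BJ)/def2-SVP in the gas phase on the EZ-alkenes path, -6.2 kcal/mol, is lower than that on the ZZ-alkenes path, -5.0 kcal/mol.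

Last look: the two barriers as the method used for the structures themselves has them, to set beside the gap above. The barrier in electronic energy above the reactant at its lowest located minimum at B3LYP-D3(BJ)/def2-SVP in the gas phase on the EZ-alkenes path, 31.8 kcal/mol, is lower than that on the ZZ-alkenes path, 33.3 kcal/mol.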